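`C=[C:6]([C:5](N)=O)[C:7](C)=[C:8](N)N`

Four atoms make the ring at the saddle point: C5, C6, C7 and C8. Note to self on how to read that off the structures. The reactant is `C=[C:6]([C:5](N)=O)[C:7](C)=[C:8](N)N`. C6 carries a terminal methylene group by a double bond, the amide carbon C5, and C7. C7 carries a methyl group and is double-bonded to C8, which holds two amino groups. The product is `C=[C:6]=[C:7](C)[C:8](N)(N)[C:5](N)=O`. Here the amide carbon C5 sits on C8, next to the two amino groups, and C6 has a double bond on either side.

So the bookkeeping is this. C5-C8 forms. C5-C6 breaks. C6-C7 rises to a double bond. C8-C7 drops to a single bond. The amide group as a whole moves from C6 to C8, across C7, and nothing else in the molecule changes its connections. The whole step written out: `C=[C:6]([C:5](N)=O)[C:7](C)=[C:8](N)N>>C=[C:6]=[C:7](C)[C:8](N)(N)[C:5](N)=O`.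

The saddle point and the minima on both sides were optimised at B3LYP-D3(BJ)/def2-SVP, in the gas phase. Every other level is a single point on those geometries. What I want to keep for later: how high is the barrier for this amide shift, and how does the number differ when the energy is evaluated at another level? Which way does each shift go, and by how much?

Convention before any energy: what follows is electronic energy at B3LYP-D3(BJ)/def2-SVP in the gas phase wherever nothing else is named, with each barrier counted from the minimum at the reactant end of the path.

Shifts come before the absolute values, taking the levels in the order of their names. Starting with the level that keeps the basis set, going from B3LYP-D3(BJ)/def2-SVP to B3LYP/def2-SVP//B3LYP-D3(BJ)/def2-SVP, in electronic energy in the gas phase, moves the barrier, counted from the minimum at the reactant end of the path, by 0.7 kcal/mol, which counts as about the same. Next, with the other basis set, going from B3LYP-D3(BJ)/def2-SVP to M06-2X/def2-TZVP//B3LYP-D3(BJ)/def2-SVP, in electronic energy in the gas phase, raises the barrier, counted from the minimum at the reactant end of the path, by 2.5 kcal/mol. For the remaining level, going from B3LYP-D3(BJ)/def2-SVP to ωB97M-V/def2-TZVP//B3LYP-D3(BJ)/def2-SVP, in electronic energy in the gas phase, raises the barrier, counted from the minimum at the reactant end of the path, by 2.1 kcal/mol.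

Now the barriers themselves, same order of levels. For the amide transfer through the ring of C5, C6, C7 and C8, the barrier in electronic energy above the minimum at the reactant end of the path in the gas phase, always with the saddle point and the minima on both sides as optimised at B3LYP-D3(BJ)/def2-SVP, comes to 79.6 kcal/mol at B3LYP-D3(BJ)/def2-SVP, 80.3 kcal/mol at B3LYP/def2-SVP, 82.1 kcal/mol at M06-2X/def2-TZVP and 81.7 kcal/mol at ωB97M-V/def2-TZVP.

What about the energy of the product side against the reactant side? At the geometry's own level the calculation finds a reaction energy of 24.3 kcal/mol in electronic energy between the minima at the two ends of the path at B3LYP-D3(BJ)/def2-SVP in the gas phase. The first single point has a reaction energy of 24.6 kcal/mol in electronic energy between the minima at the two ends of the path at B3LYP/def2-SVP//B3LYP-D3(BJ)/def2-SVP in the gas phase. Then comes a reaction energy of 18.7 kcal/mol in electronic energy between the minima at the two ends of the path at M06-2X/def2-TZVP//B3LYP-D3(BJ)/def2-SVP in the gas phase. The remaining entry for my notes is a reaction energy of 18.1 kcal/mol in electronic energy between the minima at the two ends of the path at ωB97M-V/def2-TZVP//B3LYP-D3(BJ)/def2-SVP in the gas phase.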